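Student: What leaves this ring, and which bonds change when it does?

Tutor: Begin with the groups in the drawing: `CO[C:2]1=[C:9](OC(C)=O)[CH2:4][C:1](=O)[O:8][CH2:6]1>>CO[C:2]([C:9](OC(C)=O)=[CH2:4])=[CH2:6].O=[C:1]=[O:8]`. The step drawn here, read from left to right, is a retro-hetero-Diels-Alder loss of carbon dioxide from a 3,6-dihydro-2-pyranone to a diene. A methoxy group sits on C2 and an acetoxy group sits on C9, and these two carbons share the double bond of the ring. Next to C9 lies the methylene C4, which is bonded to the carbonyl carbon C1. Next to C2 lies the methylene C6, which is bonded to the ring oxygen O8. The left side holds one molecule: a six-membered ring with an ester linkage built into it, C1 being its carbonyl carbon and O8 its ring oxygen. The right side holds two molecules. One is an open-chain diene, with C4 and C6 as its two methylene ends and C9 and C2 as its inner carbons. The other is carbon dioxide, built from C1, its carbonyl oxygen and O8. Two ring bonds break: C4-C1 is lost, and C6-O8 is lost. What is new on the product side lies in the double bonds. C4-C9 rises to a double bond, C2-C6 rises to a double bond, and O8-C1 rises to a double bond. C9-C2 drops to a single bond. The level is B3LYP-D3(BJ)/def2-SVP in the gas phase, for geometries and harmonic frequencies too; both reaction energies are differences between the separate, relaxed molecules of the two sides, product side less reactant side; throughout this class one molecule becomes two. This step's reaction energy: -1.0 kcal/mol in electronic energy, -4.5 kcal/mol with zero-point energy; the correction is -3.5 kcal/mol. Every vibration keeps some energy even at absolute zero, its zero-point energy; where one molecule splits, some of its vibrations turn into translation and rotation of the two parts, which takes from the product side's zero-point energy. For the 8,144 computed steps of whatever class in which one molecule becomes two, the largest with 24 non-hydrogen atoms, -3.8 kcal/mol is the median correction, and from -5.0 kcal/mol to -2.4 kcal/mol lie four in five; for a step whose class is not counted, that gives: electronic reaction energy less 3.8 kcal/mol, margin 1.4 kcal/mol. Narrowed to this class (492 counted steps) the median correction is -3.6 kcal/mol and four in five fall between -3.9 kcal/mol and -3.3 kcal/mol; this step lies inside that range. For a further step of the class: take 3.6 kcal/mol off its electronic reaction energy to obtain the one with zero-point energy; margin 0.3 kcal/mol, that range's farthest reach from its median; what the margin covers is the correction's spread, not the error of a reaction energy. This step by the coarser rule: -4.8 kcal/mol, against -4.5 kcal/mol from the calculation, a gap of 0.3 kcal/mol, inside that rule's margin of 1.4 kcal/mol. With the class's median instead, -1.0 kcal/mol less 3.6 kcal/mol makes -4.6 kcal/mol, 0.1 kcal/mol away from the computed -4.5 kcal/mol, inside the class's margin of 0.3 kcal/mol; on this step the class's rule is the closer of the two.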